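Two bonds have to be dealt with in `C[O:3][C:9](=[O:2])/[C:8](N)=[C:1](/N)O>>C[O:3][C:1](N)(O)[C:8](N)=[C:9]=[O:2]`: C1-O3 has to form and C9-O3 has to break.

What changes in this step is this: a carbon-oxygen bond forms, a carbon-oxygen bond breaks, a carbon-carbon single bond becomes a double bond and a carbon-carbon double bond becomes a single bond; the class of this step holds steps that start from one molecule, taken from two public data sets and computed anew, that share one pattern of such changes with it. In the steps of one class the same bonds change and the same ones share an atom; the members have at most 10 non-hydrogen atoms.

The starting molecule is a methyl ester. Its carbonyl carbon C9 carries O2 as the carbonyl oxygen and O3 as the ester oxygen, and O3 carries the methyl group. C9 is joined to C8, which carries an amino group and stands in a double bond to C1. C1 carries a second amino group and a hydroxyl group. C1 and C9 are both joined to C8, so the methoxy group shifts between two neighbours of one atom. C1-C8 drops to a single bond and C9-C8 rises to a double bond. At the saddle point, C1, C8, C9 and O3 make a four-membered ring, with O2 outside it. The product is a ketene. C9 now bears just C8 and O2, C8 bears C1, C9 and its amino group, and C1 is a saturated carbon with the methoxy, amino and hydroxyl groups on it.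

The two barriers are taken from the minimum at the reactant end of the path; one level serves throughout, B3LYP-D3(BJ)/def2-SVP in the gas phase, for geometries and harmonic frequencies too; in this class one molecule passes through the saddle point. The energy that vibrations keep at absolute zero, the zero-point energy, differs between starting point and saddle point: that difference is added to the electronic barrier. For this step the calculation gives 49.2 kcal/mol in electronic energy and 47.1 kcal/mol with zero-point energy: its correction is -2.1 kcal/mol. Among 284 steps of this class the correction runs from -3.2 kcal/mol to -1.6 kcal/mol in four cases of five, with -2.5 kcal/mol as its median; the step told here lies inside that range. For a further step of the class: its electronic barrier less 2.5 kcal/mol, margin 0.9 kcal/mol: enough in at least four of five counted steps. Here: 46.7 kcal/mol with the median correction, 47.1 kcal/mol by the calculation: 0.4 kcal/mol apart, inside the margin.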